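Student: How much does the barrier for adding this azide to this cyclopropene depend on what surrounds the molecules?

Tutor: Let us begin with the drawing: `N#CC[N:6]=[N+:2]=[N-:8].C[C:3]1=[CH:5]C1>>C[C@:3]12C[C@H:5]1[N:6](CC#N)[N:2]=[N:8]2`. Look at the azide. N6 is the end nitrogen that carries the substituent, a methylene group with the cyano group on it. N2 is the central nitrogen, with the formal plus charge, and N8 is the other end nitrogen, with the formal minus charge and no substituent. The methylene group stands between N6 and the cyano group, and the cyano group takes no part in the bond changes. Now the cyclopropene. It is a three-membered ring of carbons with one double bond, C5-C3. C3 carries the methyl group, C5 carries a hydrogen, and the third ring atom is a methylene group joined to both.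

Now read across the arrow. N6 is joined to C5 in the product, and N8 is joined to C3. So the end of the azide with the substituent meets the ring carbon with the hydrogen, and the unsubstituted end meets the carbon with the methyl group. Two bonds form in this one step, one at each end of the azide. N2 takes no new neighbour and stays between N6 and N8. In the drawn product N6 has three single bonds, to C5, to N2 and to the methylene group of its substituent, and N2-N8 is a double bond, as it is in the drawn azide. The formal charges are gone. C3 and C5 each have four neighbours now. The product holds a five-membered ring of N6, N2, N8, C3 and C5, and this ring shares one edge with the three-membered ring.

At the saddle point the reacting atoms form a ring of five atoms. That is the step; now for its barrier.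

Each number in a solvent rests on single points at the gas-phase geometries, in electronic energy at B3LYP-D3(BJ)/def2-SVP, and is set against the gas phase; the barrier is counted from the complex of the two partners; up to 0.5 kcal/mol counts as about the same. For this step the calculation finds a barrier of 14.8 kcal/mol in the gas phase. In the conductor-like model acetonitrile raises the barrier by 0.6 kcal/mol and toluene raises it by 0.4 kcal/mol: the second counts as about the same as in the gas phase. In SMD acetonitrile raises the barrier by 0.5 kcal/mol and toluene leaves it unchanged to the tenth of a kcal/mol: both count as about the same as in the gas phase. For each solvent the two continuum models, the conductor-like one and SMD, give barriers within 0.5 kcal/mol of each other. The charges are IAO charges. The labelled atoms are the three azide nitrogens N6, N2 and N8 and the two ring carbons C3 and C5; at them the new bonds N6-C5 and N8-C3 form, N6-N2 drops to a single bond and C5-C3 drops to a single bond. At the transition state the labelled atoms bear 0.25 e less charge, signs aside, than at the reactant end of the path. In every 100 steps computed alike whose labelled atoms bear over 0.10 e less charge, signs aside, at the transition state, acetonitrile in the conductor-like model lowers the barrier in 31, raises it in 32 and leaves it about the same in 37: this step belongs to the 32 with the higher barrier; in SMD acetonitrile leaves this step's barrier about the same.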